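A: The step as drawn: `[CH:4](COc1[c:6]c2c3c(c1O)CCc1c(cccc1)[C@H]3CNCC2)=[CH2:3]>>c1c2c(CCc3c(c4OC[C@@H:4]([c:6]4c4c3[C@@H]2CNCC4)[CH2:3])O)ccc1`. C6 is a ring carbon with an open valence and no hydrogen. One of its ring neighbours carries the allyl ether oxygen, and the other carries the two-carbon chain that runs to the amine nitrogen. The hydroxyl group stands on the next ring carbon beyond the ether carbon.

B: And the allyl group?

A: The ether oxygen is bonded to a methylene group, then to C4, which is double-bonded to the terminal C3.

B: What has to change?

A: C4-C6 forms and C3-C4 turns into a single bond. No bond breaks as drawn, and in the product the open valence sits on C3.

The step is a closure of a five-membered ring by an aryl radical on an allyl group.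

B: How far apart are C4 and C6 in the transition structure, and how much has C3-C4 stretched there?

A: The calculation finds C4-C6 measuring 2.31 Å in the transition state, next to C3-C4 measuring 1.35 Å at the saddle.

B: What stands on either side of that for the double bond?

A: Beside those come C3-C4 measuring 1.32 Å at the reactant end and C3-C4 measuring 1.48 Å at the product end. The new ring bond shows a C4-C6 separation of 1.53 Å at the product end of the path.

B: What is the barrier, and where does the step finish?

A: For the energies, barriers start from the minimum at the start of the path, as gas-phase free energy (low modes after Grimme, 298 K, 1 atm). The source of the energies and coordinates is OrbMol v2, a neural network potential. The step has a 3.3 kcal/mol barrier. Overall it has a -31.7 kcal/mol reaction energy from the first minimum to the last. A single starting conformer underlies the barrier. The potential aims to copy ωB97M-V in def2-TZVPD.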